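`CO[C:9](=[O:3])[N-:6][N+:4]#[C:5]c1ccc(C(F)(F)F)cc1`

What does the group on C5 do to a ring closure in which C5 itself takes on the new bond? The 4-(trifluoromethyl)phenyl member reacts as `CO[C:9](=[O:3])[N-:6][N+:4]#[C:5]c1ccc(C(F)(F)F)cc1>>CO[c:9]1[o:3][c:5](-c2ccc(C(F)(F)F)cc2)[n:4][n:6]1`, with that aryl group standing on C5. The dimethoxymethyl member, `CO[C:9](=[O:3])[N-:6][N+:4]#[C:5]C(OC)OC`, carries its acetal carbon at the same position and closes to `CO[c:9]1[n:6][n:4][c:5](C(OC)OC)[o:3]1`. Nothing else differs between the two molecules. In each, one bond forms, C5-O3, joining the carbonyl oxygen of the ester group to the carbon at the far end of the nitrogen pair. The product carries a five-membered ring. As the ring closes, C9-O3 drops to a single bond, N4-C5 drops from a triple to a double bond and N6-C9 rises to a double bond. The varied group therefore sits directly on an atom that gains a bond. Three questions stay open. How high is the barrier in each member? How far has the new bond come at each transition state? Where does each step end?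

What follows is electronic energy at ωB97M-V/def2-TZVP on geometries from B3LYP-D3(BJ)/def2-SVP in the gas phase, with each barrier counted from the reactant at its lowest located minimum, wherever nothing else is named. For this ring closure, from the 4-(trifluoromethyl)phenyl member to the dimethoxymethyl member the barrier in electronic energy above the reactant at its lowest located minimum at ωB97M-V/def2-TZVP//B3LYP-D3(BJ)/def2-SVP in the gas phase goes up by 3.0 kcal/mol, from 6.4 kcal/mol to 9.4 kcal/mol.

Each member now has its barrier, and the next thing to examine is its transition state. The group stands on C5, one end of the forming bond. The bond to ask about is C5-O3. By bond order is meant the Wiberg bond order in the IAO basis, at B3LYP-D3(BJ)/def2-SVP. How far has this bond travelled at the two saddle points? The share of its change in bond order that C5-O3 has made at the transition state of the 4-(trifluoromethyl)phenyl member, 19%, and that at the transition state of the dimethoxymethyl member, 19%, are about the same. On the position of the saddle point along the path, the transition state is early in both members.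

Then the far end of the path, with the ring complete in both products. The reaction energy in electronic energy between the reactant and the product, each at its lowest located minimum at ωB97M-V/def2-TZVP//B3LYP-D3(BJ)/def2-SVP in the gas phase for the 4-(trifluoromethyl)phenyl member, -34.9 kcal/mol, is lower than that for the dimethoxymethyl member, -31.4 kcal/mol.

Returning to the barrier, the barrier in electronic energy above the reactant at its lowest located minimum at B3LYP-D3(BJ)/def2-SVP in the gas phase for the dimethoxymethyl member, 12.2 kcal/mol, is higher than that for the 4-(trifluoromethyl)phenyl member, 9.2 kcal/mol.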